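Start with what hangs on the ring in `C[C@H:5]1[O:6][CH:4]=[C:7]1[Si](C)(C)C`. The trimethylsilyl group sits on C7, one end of the ring's carbon-carbon double bond. The other end of that double bond, C4, carries one hydrogen and is bonded to the ring oxygen O6. On its other side O6 is joined to C5, a saturated carbon with one hydrogen and a methyl group, and C5 closes back onto C7. That makes a four-membered ring of one oxygen and three carbons, and C5 is the one stereocentre as drawn.

The step as drawn is `C[Si](C)(C)[C:7]1=[CH:4][O:6][C@@H:5]1C>>C[Si](C)(C)/[C:7](=[CH:5]\C)[CH:4]=[O:6]`. On the right-hand side the ring is gone. No atom has been added or lost, so this is an isomerisation of one molecule. O6 now hangs on C4 alone, and C4, still with its one hydrogen, has become an aldehyde carbon. C7 keeps the trimethylsilyl group and is now double-bonded to C5, which keeps its methyl group and its hydrogen. The product `C/[CH:5]=[C:7](/[CH:4]=[O:6])[Si](C)(C)C` is therefore an unsaturated aldehyde, with the silicon-bearing carbon right next to the aldehyde carbon. The three methyl groups on silicon stay untouched from left to right. As drawn, the methyl group on C5 and the trimethylsilyl group stand on the same side of the new double bond, and the stereocentre at C5 is gone.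

C7 and C5 are neighbours in the ring, and so are O6 and C4. The two double bonds of the product therefore sit on pairs of atoms already bonded in the reactant, and the single bond that goes is the ring bond from O6 to C5. How high is the barrier to opening this ring?

Each number in a solvent rests on single points at the gas-phase geometries, in electronic energy at B3LYP-D3(BJ)/def2-SVP, and is set against the gas phase; the barrier is counted from the minimum at the reactant end of the path; up to 0.5 kcal/mol counts as about the same. In the calculation, the ring opening has a barrier of 22.8 kcal/mol in the gas phase. For acetonitrile, the conductor-like model lowers the barrier by 2.1 kcal/mol; SMD lowers it by 1.8 kcal/mol. For toluene, the conductor-like model lowers the barrier by 1.1 kcal/mol; SMD lowers it by 0.8 kcal/mol. Acetonitrile leaves the barrier 1.0 kcal/mol below where toluene leaves it, both in the conductor-like model. Charges are IAO charges. The labelled atoms are C4, C5, C7 and O6, the ring atoms of the reactant, and at them O6-C5 breaks, O6-C4 rises to a double bond, C7-C5 rises to a double bond and C4-C7 drops to a single bond. The labelled atoms bear 0.18 e more charge, whatever its sign, at the transition state than at the reactant end of the path. Of every 100 steps computed alike whose labelled atoms bear over 0.10 e more charge, signs aside, at the transition state, acetonitrile in the conductor-like model lowers the barrier in 64, leaves it about the same in 21 and raises it in 15: this step is one of the 64 with the lower barrier; in SMD acetonitrile lowers this step's barrier.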